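I begin with what the forecaster could see. It had the structures, the bonds that change, the level and the medium. It had no number of the calculation. I look at the same drawing: `C=C[N:1]=[N+:3]=[N-:6].c1cc([C:2]#[CH:7])co1>>C=C[n:1]1[n:3][n:6][cH:7][c:2]1-c1ccoc1`. As drawn, from left to right, this step is a 1,3-dipolar cycloaddition of an azide to an alkyne. Partner A is `C=C[N:1]=[N+:3]=[N-:6]`, which bears N1, N3 and N6, and partner B is `[CH:7]#[C:2]c1ccoc1`, which bears C2 and C7. N1 carries the vinyl group. C2 carries the furan ring. C7 carries a hydrogen. Two bonds form, N1-C2 and N6-C7. The product holds a new five-membered ring of three nitrogens and two carbons.

Now I follow the forecaster, one commitment at a time. First the barrier. The forecaster judged that neither partner carried a strong activating group. It reasoned that bending the linear azide and the linear alkyne would add to the enthalpy of activation. The forecaster concluded with one figure for the barrier.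

Next the look of the transition state. The forecaster expected both forming bonds to be still long at that point. It reasoned that an exothermic surface would put the transition state early.

Then the two lengths. The forecaster reasoned that N1-C2 joined the two substituted ends. It argued that C2 was the less electrophilic end of the alkyne. That bond should stay the longer one. The forecaster thought that C7 carried the larger orbital coefficient. N6-C7 should therefore be the more advanced bond and the shorter one.

I turn to the calculation, one item at a time. I go to the saddle point first. The optimised structure has N1-C2 at 2.28 Å at the transition state. The forecast of 2.30 Å for N1-C2 was 0.02 Å too long, which counts as a hit. It also has N6-C7 at 2.09 Å. For this bond, the forecast of 2.15 Å for N6-C7 was 0.06 Å too long, which counts as a hit. I need the product end for scale. The calculation has N1-C2 at 1.37 Å at the product end of the path and N6-C7 at 1.36 Å.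

Lengths are one gauge. Bond orders are another. The charges are IAO charges and the bond orders are of Wiberg's kind, in the IAO basis, at B3LYP-D3(BJ)/def2-SVP. The saddle point shows a bond order of 0.23 for N1-C2 at the transition state and a bond order of 0.34 for N6-C7. The partners' own bonds show a bond order of 2.10 for N3-N6 and a bond order of 2.48 for C2-C7. How far have the new bonds come? N1-C2 has covered 19% of the way to its product bond order. Likewise, N6-C7 has covered 25% of the way to its product bond order. On average the two forming bonds stand at 22% of their change in bond order. On the look of this saddle point, the blind forecast that the transition state would be early holds: the transition state is early.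

What has moved between the partners? Partner A has taken up 0.05 e of charge at the transition state, and partner B has given up 0.05 e of charge at the transition state. Which orbital pairing has the narrower gap? The gap from the HOMO of partner B to the LUMO of partner A at B3LYP-D3(BJ)/def2-SVP, 5.3 eV, is smaller than the gap from the HOMO of partner A to the LUMO of partner B at B3LYP-D3(BJ)/def2-SVP, 6.1 eV.

Now I need energies. The setting, unless another is named: enthalpy, ωB97M-V/def2-TZVP//B3LYP-D3(BJ)/def2-SVP, the gas phase, with a barrier measured from the separated molecules. The step as a whole comes to a reaction energy of -67.1 kcal/mol at ωB97M-V/def2-TZVP//B3LYP-D3(BJ)/def2-SVP in the gas phase, in enthalpy, between the separate, relaxed molecules of the two sides. How does the cost of the saddle point split between the partners? The 19.2 kcal/mol of electronic energy to distort partner A, the 7.9 kcal/mol of electronic energy to distort partner B and the electronic interaction energy of -13.3 kcal/mol between them add up to the barrier of 13.8 kcal/mol in electronic energy above the separated molecules at B3LYP-D3(BJ)/def2-SVP in the gas phase. Then the barrier itself, computed at several levels. Keeping the structures of the saddle point and of the minima on both sides as B3LYP-D3(BJ)/def2-SVP gave them, the barrier in enthalpy above the separated molecules in the gas phase is 14.0 kcal/mol at B3LYP-D3(BJ)/def2-SVP, 18.4 kcal/mol at M06-2X/6-31G(d), 23.0 kcal/mol at M06-2X/def2-TZVP, 22.1 kcal/mol at ωB97X-D/def2-TZVP and 20.4 kcal/mol at ωB97M-V/def2-TZVP. The blind forecast of 25.0 kcal/mol for the barrier in enthalpy above the separated molecules at ωB97M-V/def2-TZVP//B3LYP-D3(BJ)/def2-SVP in the gas phase was 4.6 kcal/mol too high.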